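How far along its path does the saddle point of the step `[CH:9]#[N+:4][O-:1].CC[C:2](C)=[S:6]>>CC[C@@:2]1(C)[O:1][N:4]=[CH:9][S:6]1` lie, and how does that position compare with other steps of its class?

Two bonds form: C9-S6 joins the terminal carbon of one molecule to the sulfur of the other, and O1-C2 joins the oxygen of the same molecule to the carbon of the other. C9-N4 drops to a double bond, and S6-C2 drops to a single bond. N4-O1 is drawn as a single bond on both sides of the arrow.

The molecule on the left is a chain of three atoms, C9, N4 and O1. C9 is joined to N4 by a triple bond and carries one hydrogen and no other group. N4 bears a formal positive charge, and O1, at the other end of the chain, bears a formal negative charge. In the molecule on the right, S6 is joined to C2 by a double bond. C2 carries two groups, a methyl group and an ethyl group, and the ethyl group is attached through its methylene carbon. S6 carries no group at all.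

The step drawn here, read from left to right, is a 1,3-dipolar cycloaddition of a nitrile oxide to a thiocarbonyl group.

Read across the arrow, the two ends of the three-atom chain, C9 and O1, add to the two atoms of the double bond, S6 and C2. C9 bonds to S6, and O1 bonds to C2. The product is one molecule that holds every atom of both starting molecules, and its drawn structure has a five-membered ring running from C2 to O1, N4, C9 and S6 and back to C2. The formal charges on N4 and O1 are gone in this structure. C9 keeps its hydrogen and stands in the ring between N4 and S6. C2 now has four different neighbours, namely O1, S6, the methyl group and the ethyl group, and it is drawn with one defined configuration. The methyl and ethyl groups are the only substituents on the ring apart from the hydrogen on C9. At the saddle point, the reacting atoms C9, N4, O1, C2 and S6 form a ring of five atoms.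

Energies are electronic, at B3LYP-D3(BJ)/def2-SVP in the gas phase, counted from the complex of the two partners; how far a bond has come means the share made of its change in Wiberg bond order between the path's two ends.

7.9 kcal/mol up to the saddle point, -35.3 kcal/mol from end to end of the path.

The saddle point in numbers: C9-S6 2.46 Å (bond order 0.28) and O1-C2 2.36 Å (bond order 0.20).

23%: so far, on the mean, the two forming bonds have come at the saddle point; over 64 steps of the class, computed alike, the median is 23%, and the middle eight tenths run from 18% to 24%: this step lies at that median.

Up to a reaction energy of -35.4 kcal/mol, their median, these steps make up the more downhill half, with saddle points at a median of 20%; the other half at 24%: in this class the bonds have come less far at the saddle points of the more downhill steps; this step is of the less downhill half.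

Three classes, computed alike and ordered by their median reaction energies, each with that median and, behind it, the median of how far the bonds have come at its saddle points: this step's class, 64 steps: -35.4 kcal/mol, 23%; a [2+2] cycloaddition of a ketene with an alkene to a cyclobutanone, 53 steps: -28.4 kcal/mol, 41%; a [1,5]-sigmatropic hydrogen shift, 624 steps: -1.7 kcal/mol, 49%.

A next step of this step's class has 5 points to allow for around the class's median: eight of ten or more of its steps keep within that; less far the more downhill that next step is. On the same geometries the more reliable ωB97M-V/def2-TZVP puts this step's reaction energy about 6 kcal/mol lower than B3LYP-D3(BJ)/def2-SVP does, which would make it about -41 kcal/mol. At ωB97M-V/def2-TZVP the median reaction energy for this step's class would be about -45 kcal/mol in place of -35.4 kcal/mol.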